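How far along its path does the saddle point of this step lie, and does that go with the rest of its class?

Let us begin at the reactant end of the path, before any bond has started to change, and read the reaction as drawn: `[F:1][C:8][F:2].c1ccc(O[C:3]#[C:7]c2ccccc2)cc1>>c1ccc(O[C:3]2=[C:7](c3ccccc3)[C@@:8]2([F:1])[F:2])cc1`. The step drawn here, read from left to right, is an addition of a singlet carbene to an alkyne (a cyclopropene forms).

On the left stand two molecules with no bond between them. One is difluorocarbene, `[F:1][C:8][F:2]`: a lone carbon, C8, that carries two fluorine atoms, F1 and F2, and nothing else. The drawing gives C8 two bonds and gives the molecule no formal charges. The other is `[C:3](#[C:7]c1ccccc1)Oc1ccccc1`, an alkyne with a different group at each end of its triple bond. C3 is one alkyne carbon, and it carries the oxygen of a phenoxy group, so that oxygen stands between C3 and a benzene ring. C7 is the other alkyne carbon, and it carries a phenyl ring directly, through a carbon-carbon single bond. Neither C3 nor C7 carries a hydrogen.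

Now read across to the right-hand side, `[F:1][C:8]1([F:2])[C:3](Oc2ccccc2)=[C:7]1c1ccccc1`. Here C8 is bonded to both alkyne carbons: C8-C3 forms and C8-C7 forms, so two new bonds appear, and both end on the one carbene carbon. The atoms C3, C7 and C8 now make up a three-membered ring. C3-C7 drops to a double bond, and that double bond lies inside the ring. As drawn, no bond breaks. F1-C8 and C8-F2 are single bonds on both sides of the arrow, and both fluorine atoms remain on C8.

Go round the ring of the product once and see what each reacting atom bears. C8 is the ring carbon with the two fluorine atoms. C3 is a carbon of the ring double bond, and it bears the phenoxy oxygen. C7 is the other carbon of that double bond, and it bears the phenyl ring. The two ends of the old triple bond thus stay different: oxygen on C3, carbon on C7. The phenoxy group and the phenyl ring are drawn unchanged from left to right.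

That leaves your question: at the saddle point between these two ends, how far have C8-C3 and C8-C7 come?

How far a bond has come means the share that it has made of its change in Wiberg bond order between the path's two ends; energies are electronic, at B3LYP-D3(BJ)/def2-SVP, in the gas phase, counted from the complex of the two partners. 2.9 kcal/mol up to the saddle point, -58.9 kcal/mol from end to end of the path. At the saddle point C8-C3 measures 2.15 Å (bond order 0.27) and C8-C7 measures 2.59 Å (bond order 0.19). 20%: so far, on the mean, the two forming bonds have come at the saddle point; over 45 steps of the class, computed alike, the median is 26%, and the middle eight tenths run from 18% to 31%: this step lies inside that span. Of these steps the half with a reaction energy of -66.8 kcal/mol or under has its saddle points at a median of 26%, the other half at 24%: 2 points apart, the more downhill half the further along, but step by step the tie runs the other way (a correlation of +0.56 between reaction energy and progress): in this class the two halves do not part clearly; this step is of the less downhill half. Its class beside two others computed alike, in the order of their median reaction energies; each gives that median and the median of how far the bonds have come at the saddle points: this step's class, 45 steps: -66.8 kcal/mol, 26%; a Claisen-type [3,3]-sigmatropic rearrangement of an allyl vinyl or allyl aryl ether, sulfide or amine, 2,117 steps: -16.3 kcal/mol, 44%; a four-electron ring opening of a 1-azetine, 284 steps: -6.2 kcal/mol, 46%. A next step of this step's class has 8 points to allow for around the class's median: eight of ten or more of its steps keep within that.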